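`[cH:2]1[cH:9][n:6][n:8][cH:7][n:3]1.C/[CH:10]=[CH:5]/C>>C[C@@H:10]1[C@@H:9]2[CH:2]=[N:3][C@@H:7]([N:8]=[N:6]2)[C@H:5]1C`

`[cH:2]1[cH:9][n:6][n:8][cH:7][n:3]1.C[Si](C)(C)/[CH:5]=[CH:10]/C>>C[Si](C)(C)[C@H:5]1[C@H:7]2[N:8]=[N:6][C@H:9]([CH:2]=[N:3]2)[C@@H:10]1C`

Taken from left to right as drawn, each of the two reactions is a Diels-Alder reaction of an azine with an alkene or allene.

The methyl member and the trimethylsilyl member start from the same azine on the left-hand side: a six-membered ring of C2, C9, N6, N8, C7 and N3, with three nitrogen atoms. Beside it stands an alkene with a C10-C5 double bond and a methyl group on C10. The right-hand side of each reaction is one bicyclic molecule, in which C9 and C7 are bridgeheads joined by three two-atom bridges: C2 and N3, N6 and N8, C10 and C5. The new bonds are the same in both members: C9-C10 forms and C7-C5 forms. No bond is gone outright between two atoms, but the drawn bonds change: C10-C5 drops to a single bond; C9-N6, N8-C7, C2-C9 and C7-N3 drop to single bonds; N6-N8 and C2-N3 rise to double bonds. The one group that is changed stands on C5: the methyl member carries a methyl group there, the trimethylsilyl member a trimethylsilyl group, joined to C5 through its silicon atom. On both sides of each reaction this group sits directly on C5, an atom whose bonds change; on the right-hand side C5 is bonded to C7 and C10.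

Neither the kind of energy nor the medium changes: each number is an electronic reaction energy in the gas phase; at neither level is a structure relaxed again: reactants and products stand as optimised at B3LYP-D3(BJ)/def2-SVP; two reaction energies within 1.0 kcal/mol of each other are too close to call; otherwise the more negative one is named as the lower; either member's reaction energy is a difference between the separate, relaxed molecules of the two sides: right-hand side less left-hand side.

At B3LYP/def2-SVP, -5.7 kcal/mol is computed as the reaction energy of the methyl member, -3.8 kcal/mol as that of the trimethylsilyl member; the methyl member's reaction energy is the lower of the two, by 1.9 kcal/mol.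

At B3LYP-D3(BJ)/def2-SVP the reaction energy of the methyl member is -14.9 kcal/mol and that of the trimethylsilyl member -15.9 kcal/mol; neither is named as the lower, since 1.0 kcal/mol is too close to call.

The difference, the trimethylsilyl member's reaction energy less the methyl member's, is what a formal exchange would cost or give: the trimethylsilyl member's reaction forwards together with the methyl member's backwards.

Putting B3LYP-D3(BJ)/def2-SVP in place of B3LYP/def2-SVP shifts the methyl member's reaction energy by -9.2 kcal/mol and the trimethylsilyl member's by -12.1 kcal/mol; the difference between the two changes by 2.9 kcal/mol, from +1.9 kcal/mol to -1.0 kcal/mol.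

The count for this class covers 319 pairs built from 277 reactions: this change of level shifts a reaction energy by 10.3 kcal/mol and the difference within a pair by 1.0 kcal/mol, median sizes; in eight pairs out of ten the difference changes by at most 2.0 kcal/mol; ranking is possible at B3LYP/def2-SVP for 261 pairs: at B3LYP-D3(BJ)/def2-SVP the ranking comes out the same in 209, opposite in 1, too close to call in 51; this pair was itself counted for the class.

In the case of one more pair from this class, take the difference as it stands at B3LYP/def2-SVP and use that value at B3LYP-D3(BJ)/def2-SVP: eight pairs out of ten stay within 2.0 kcal/mol; of the 261 ranked pairs the ranking survives in 209; one reaction energy alone shifts by 10.3 kcal/mol in the median, at least double the 1.0 kcal/mol of a difference; agreement between the two settings is counted; the accuracy of either level is a separate matter.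

In this pair the difference changes by 2.9 kcal/mol, outside the rule's 2.0 kcal/mol; the methyl member lies lower at B3LYP/def2-SVP, while at B3LYP-D3(BJ)/def2-SVP no lower member can be named.

How often such an estimate holds was counted on some computed cases of the class; for further cases it may hold less often.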